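Start at the reactant end of the path and trust only what is drawn: `F[C:2]F.CCC[C:8](C)=[CH2:7]>>CCC[C@@:8]1(C)[C:2](F)(F)[CH2:7]1`. On the left stand two separate molecules. In `F[C:2]F`, C2 carries two fluorine atoms, has no other neighbour and bears no hydrogen. In `[CH2:7]=[C:8](C)CCC`, a double bond joins C7 to C8. Those two ends are unlike: C7 is a methylene end with two hydrogens, whereas C8 carries a methyl group and a propyl chain and bears no hydrogen.

The step drawn here, read from left to right, is an addition of a singlet carbene to an alkene (cyclopropanation).

Now check the right-hand side atom by atom. C2 has four neighbours there, the two fluorine atoms plus C7 and C8, and the atoms C2, C7 and C8 make up a three-membered ring. Two bonds form, C2-C7 and C2-C8, and C7-C8 drops to a single bond. The methyl group and the propyl chain sit on C8 on both sides of the arrow, and the fluorine atoms sit on C2 on both sides.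

Distances and energies have to come from the calculation, so its terms need stating. Unless something else is named, an energy here is an electronic energy at B3LYP-D3(BJ)/def2-SVP in the gas phase and a barrier is counted from the complex of the two partners. The charges are IAO charges and the bond orders are of Wiberg's kind, in the IAO basis. The path runs in one stage.

A claim about a path needs a location, so the location comes next. Where does the transition state lie? The transition state comes at 36% of the stretch of the path in which the bonds change. And what separates C2 from C7 and from C8 at that place? The point at 36% of the stretch of the path in which the bonds change has an electronic energy at B3LYP-D3(BJ)/def2-SVP in the gas phase of 3.0 kcal/mol above the complex of the two partners, with 1.99 Å for C2-C7 (bond order 0.45), 2.58 Å for C2-C8 (0.30).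

One figure for a climb invites a check. How high is the climb? The calculation returns a barrier that comes to 3.0 kcal/mol above the complex of the two partners, in electronic energy at B3LYP-D3(BJ)/def2-SVP in the gas phase, and beside it stands a barrier that comes to 8.2 kcal/mol above the complex of the two partners, in electronic energy at ωB97M-V/def2-TZVP//B3LYP-D3(BJ)/def2-SVP in the gas phase.

How far have the two forming bonds come at that saddle point? The two forming bonds have made 36% of their change in bond order at the transition state, on average: by that measure (under 40% early, over 60% late) it is early; where it lies on the way, in per cent of the stretch, is another measure.

C2 is the atom shared by both forming bonds, so it stays the atom to watch. What do C2-C7 and C2-C8 measure on the descent? The point at 76% of the stretch of the path in which the bonds change has an electronic energy at B3LYP-D3(BJ)/def2-SVP in the gas phase of 5.2 kcal/mol below the complex of the two partners, with 1.50 Å for C2-C7 (bond order 0.97), 2.11 Å for C2-C8 (0.64). At 76% of that stretch the path is not yet at its end: the energy there lies 44.2 kcal/mol above the minimum at the product end of the path. The calculation gives a reaction energy that comes to -49.4 kcal/mol between the minima at the two ends of the path, in electronic energy at B3LYP-D3(BJ)/def2-SVP in the gas phase.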